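In `CC(C)(F)[CH:5]=[O+:9][BH3-:3]>>CC(C)(F)[CH2:5][O:9][BH2:3]`, the carbon C5 bears one hydrogen and is doubly bonded to O9. Its other neighbour is a carbon that carries a fluorine and two methyl groups. The oxygen O9 has a formal positive charge and is also bonded to B3, which has a formal negative charge and bears three hydrogens, H3 among them. The reactant is one molecule, a boron unit attached through B3 to the carbonyl oxygen of an aldehyde. Four atoms take part in the change: H3, its boron B3, the carbonyl carbon C5 and the oxygen O9 between them. H3 moves from boron to the carbonyl carbon: the B3-H3 bond breaks and the H3-C5 bond forms in the same step, while C5-O9 drops to a single bond. In the product, C5 bears two hydrogens, B3 bears two hydrogens, and both O9 and B3 are formally neutral.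

A card (a summary in numbers, counted over reactions of one class) of this reaction's class rests on 44 reactions that we have computed ourselves; each is, as drawn, a hydride shift from boron to carbon in the Lewis adduct of a borane and a carbonyl compound; they all start from the adduct of formaldehyde, an aldehyde whose formyl group stands on a saturated carbon, methyl glyoxylate, or a ketone, and borane or dimethylborane, and have their barrier counted from that adduct, not from the free reactants. The setting: electronic energy, ωB97M-V/def2-TZVP//B3LYP-D3(BJ)/def2-SVP, the gas phase; a barrier is measured from the minimum at the reactant end of the path. The card's median barrier is 13.2 kcal/mol, and eight of ten of its barriers lie between 11.0 kcal/mol and 14.8 kcal/mol. For a member left out, the estimate by the others' median lies 1.1 kcal/mol from its calculated barrier on the mean; it comes within two kcal/mol for 82% of the members. The other members' median gives this reaction 13.2 kcal/mol. For this reaction the calculation gives a barrier of 12.9 kcal/mol. Of the card's barriers eight in ten fill a range, and this one lies inside it. The estimate came out 0.3 kcal/mol too high, a miss smaller than the card's mean error of 1.1 kcal/mol. At the saddle point, the card has H3-C5 between 1.95 Å and 2.12 Å in eight of ten reactions and estimates 2.06 Å; calculated: 2.09 Å; the card has B3-H3 between 1.24 Å and 1.26 Å in eight of ten reactions and estimates 1.24 Å; calculated: 1.24 Å.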